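`COC(=O)[CH:6]=[N+:5]=[N-:8].COC(=O)C[C:1]#[CH:4]>>COC(=O)C[C:1]1=[CH:4][N:8]=[N:5][C@@H:6]1C(=O)OC`

`CC[CH:6]=[N+:5]=[N-:8].COC(=O)C[C:1]#[CH:4]>>CC[C@@H:6]1[N:5]=[N:8][CH:4]=[C:1]1CC(=O)OC`

The pair shown is made of two reactions of a single class: from left to right as drawn, a 1,3-dipolar cycloaddition of a diazo compound to an alkyne each time.

The single change between the two reactions is the group on C6: a methoxycarbonyl group in the methoxycarbonyl member, an ethyl group in the ethyl member. On the left-hand side of each reaction stand two separate molecules. One is the diazo compound, a chain of C6, N5 and N8 with a formal positive charge on N5 and a formal negative charge on N8; C6 also bears one hydrogen. The other, in both members, is a terminal alkyne: C4 carries a hydrogen, and C1 carries a methylene group that bears a methyl ester group. On the right-hand side stands one molecule, and the formal charges are gone. Two bonds form that the left-hand side lacks, C6-C1 and N8-C4, and they close a ring of five atoms: C1, C4, N8, N5 and C6. C6-N5 drops to a single bond. C1-C4, a triple bond on the left-hand side, drops to a double bond. The changed group sits directly on C6 on both sides: on the left-hand side on the carbon end of the diazo chain, on the right-hand side on the ring carbon between N5 and C1, an atom whose bonds change.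

What is compared throughout is the reaction energy at B3LYP-D3(BJ)/def2-SVP in the gas phase; two reaction energies within 1.0 kcal/mol of each other are too close to call; otherwise the more negative one is named as the lower; neither kind of energy has structures of its own: structures and harmonic frequencies are those of B3LYP-D3(BJ)/def2-SVP; one definition serves both members: right-hand side less left-hand side, taken between the separate, relaxed molecules of the two sides; the conditions behind a free energy are an ideal gas at 1 atm for each molecule, and 298.15 K; two molecules end as one in both reactions: translation and rotation are given up for vibration, a loss of entropy that the free energy counts and the electronic energy does not. In electronic energy, -50.3 kcal/mol is computed as the reaction energy of the methoxycarbonyl member, -59.9 kcal/mol as that of the ethyl member: a difference of 9.6 kcal/mol, and the ethyl member lies lower. In free energy the reaction energy of the methoxycarbonyl member is -32.3 kcal/mol and that of the ethyl member -40.5 kcal/mol: the ethyl member is lower in reaction energy by 8.2 kcal/mol. The difference, the ethyl member's reaction energy less the methoxycarbonyl member's, is what a formal exchange would cost or give: the ethyl member's reaction forwards together with the methoxycarbonyl member's backwards. Between electronic energy and free energy the shifts in reaction energy are +18.0 kcal/mol for the methoxycarbonyl member, +19.4 kcal/mol for the ethyl member; the difference between the two changes by 1.4 kcal/mol, from -9.6 kcal/mol to -8.2 kcal/mol. In this class, where 329 pairs of 315 reactions are counted, 0.5 kcal/mol is the median size of a difference's change, 17.5 kcal/mol that of a reaction energy's shift; in eight pairs out of ten the change is 1.3 kcal/mol or less; for the 261 pairs that can be ranked in electronic energy, the ranking in free energy is the same in 231, reversed in none and too close to call in 30; that count includes this pair. If the pair is a new one of this class, estimate the difference in free energy by the one in electronic energy; eight times out of ten the two lie within 1.3 kcal/mol; the lower member stays the lower in 231 of 261 pairs that can be ranked; the 0.5 kcal/mol of a difference compares with 17.5 kcal/mol for a reaction energy on its own: at least double; the counts compare one setting with the other and give no verdict on the harmonic treatment. This pair: a change of 1.4 kcal/mol in the difference, outside the 1.3 kcal/mol that covers eight pairs in ten; and the ethyl member keeps the lower reaction energy from electronic energy to free energy.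

How often such an estimate holds was counted on some computed cases of the class; for further cases it may hold less often.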